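Start with what is drawn: `COC(=O)c1ccc([C:5]([O:7][CH2:4][CH:9]=[CH2:1])=[CH2:8])cc1>>COC(=O)c1ccc([C:5](=[O:7])[CH2:8][CH2:1][CH:9]=[CH2:4])cc1`. C5 carries an aryl ring with a methyl ester across the ring from it. C5 is also joined to the oxygen O7 and, by a double bond, to the methylene end C8. O7 in turn carries an allyl group: the methylene C4, then C9, then the methylene end C1, which is double-bonded to C9. Neither C8 nor C1 bears anything but hydrogens. Any chemist would read this as a Claisen rearrangement of an allyl vinyl ether.

The changes can be read straight off the drawing. C8-C1 forms and O7-C4 breaks. In the same step C5-O7 gains double-bond character, C8-C5 drops to a single bond, C4-C9 rises to a double bond and C9-C1 drops to a single bond. The product is `[CH2:4]=[CH:9][CH2:1][CH2:8][C:5](=[O:7])c1ccc(C(=O)OC)cc1`. There C5 is a ketone carbon that keeps the aryl ring, C8 and C1 are two methylene groups in a row, and C9 and C4 make up the new terminal alkene.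

At the transition state C8, C5, O7, C4, C9 and C1 form a ring of six atoms. That ring is the fork, since the bonds are the same on both paths. On one path the six atoms lie roughly as in the boat form of cyclohexane, and on the other roughly as in its chair form.

What would one expect from these structures? The forecaster reasoned that the chair would let the two allyl-like fragments stagger their orbitals. It reasoned that the boat would force those fragments to eclipse with C9 and C5 stacked over each other. The forecaster argued that the bare ends C8 and C1 would give the boat no help. The forecaster judged that the aryl ring on C5 would stabilize the partly charged oxygen about equally on both paths. It expected the distant ester to leave the preference alone. The forecaster expected that the chair path would have the lower barrier, with a gap coming from the eclipsing and poorer overlap of the boat.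

Unless something else is named, an energy here is an electronic energy at ωB97M-V/def2-TZVP on geometries from B3LYP-D3(BJ)/def2-SVP in the gas phase, and a barrier is counted from the reactant at its lowest located minimum. The blind forecast that the chair path would have the lower barrier holds: the barrier in electronic energy above the reactant at its lowest located minimum at ωB97M-V/def2-TZVP//B3LYP-D3(BJ)/def2-SVP in the gas phase on the boat path, 33.9 kcal/mol, is higher than that on the chair path, 29.2 kcal/mol. As for the size of the gap, the blind forecast of 5.0 kcal/mol for the gap by which the chair path would lie below the other, both barriers taken in electronic energy above the reactant at its lowest located minimum at ωB97M-V/def2-TZVP//B3LYP-D3(BJ)/def2-SVP in the gas phase, came out 0.3 kcal/mol too large, which counts as a hit.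

The chair path is favoured over the boat path, of the paths computed, and the barrier in electronic energy above the reactant at its lowest located minimum at ωB97M-V/def2-TZVP//B3LYP-D3(BJ)/def2-SVP in the gas phase of the chair path lies 4.7 kcal/mol below that of the boat path. Both paths end at one ketone, and the reaction energy in electronic energy between the separate, relaxed molecules of the two sides at ωB97M-V/def2-TZVP//B3LYP-D3(BJ)/def2-SVP in the gas phase on the boat path, -19.7 kcal/mol, and that on the chair path, -19.7 kcal/mol, are about the same.

What do the two saddle points look like? The bond orders are of Wiberg's kind, in the IAO basis and the charges are IAO charges, at B3LYP-D3(BJ)/def2-SVP. Take the boat path to begin with, where the optimised structure has lengths of 2.39 Å for C8-C1 and 1.93 Å for O7-C4 at the boat transition state. On that path, at the boat transition state, C8-C1 is less advanced than O7-C4. Turning to the chair path, its saddle point has lengths of 2.30 Å for C8-C1 and 1.87 Å for O7-C4 at the chair transition state. As for where each saddle point sits along its path, the transition state is central in both paths.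

Now the two structures bond by bond. For the bond being made, C8-C1 at the chair transition state, 2.30 Å, is shorter than that bond at the boat transition state, 2.39 Å. For the bond being broken, O7-C4 at the chair transition state, 1.87 Å, is shorter than that bond at the boat transition state, 1.93 Å.

The charges come next. The methylene end of the vinyl part carries -0.32 e on C8 at the boat transition state and -0.30 e on C8 at the chair transition state. For three more atoms of the ring, the two paths are about the same in the charge on O7, the charge on C4 and the charge on C1, all at the transition state.

The two saddle points can also be read with a second set of energies: the barrier in electronic energy above the reactant at its lowest located minimum at B3LYP-D3(BJ)/def2-SVP in the gas phase on the boat path, 28.0 kcal/mol, is higher than that on the chair path, 24.1 kcal/mol.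

And does the C8-C1 distance at the transition state go with the barrier?

In this pair the lower barrier in electronic energy above the reactant at its lowest located minimum at ωB97M-V/def2-TZVP//B3LYP-D3(BJ)/def2-SVP in the gas phase goes with the shorter C8-C1 distance at the transition state.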